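`C1C[N+:2]([O-:1])=[CH:9]C1.C[CH:3]=[S:8]`

A methyl group sits on C3, the thiocarbonyl carbon of `C[CH:3]=[S:8]`, and S8 stands at the other end of that double bond with nothing further attached. The second molecule is `C1C[N+:2]([O-:1])=[CH:9]C1`, a nitrone in a ring of five atoms: C9, the ring carbon double-bonded to N2, carries one hydrogen, N2 carries the formal positive charge, and O1 on N2 carries the formal negative charge. The product side holds one molecule, `C[C@@H:3]1[O:1][N:2]2CCC[C@H:9]2[S:8]1`. As drawn, from left to right, this step is a 1,3-dipolar cycloaddition of a nitrone to a thiocarbonyl group. Two bonds are new on the product side: C9-S8 joins the sulfur to the ring carbon of the nitrone, and O1-C3 joins the nitrone oxygen to the thiocarbonyl carbon. C9-N2 drops to a single bond. S8-C3 drops to a single bond. The formal charges on N2 and O1 are gone from the drawing. O1, N2, C9, S8 and C3 make up a new ring of five atoms, fused to the first ring at N2-C9. C3 and C9 are drawn as stereocentres.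

Throughout this class two molecules become one; geometries, harmonic frequencies and energies are all computed at B3LYP-D3(BJ)/def2-SVP in the gas phase; both reaction energies are taken between the separate, relaxed molecules of the two sides, the reactant side's energy being taken off the product side's; 298.15 K, every species an ideal gas at 1 atm. For this step the calculation gives a reaction energy of -28.3 kcal/mol in electronic energy and of -11.3 kcal/mol in free energy: its correction is +17.0 kcal/mol. By itself the entropy term is +14.2 kcal/mol: of two molecules' translation and rotation only one molecule's is left in the product; the remaining +2.8 kcal/mol of the correction comes from zero-point energy and thermal enthalpy. Leaving the class aside and counting all 22,021 computed steps in which two molecules become one, none larger than 28 non-hydrogen atoms, +18.1 kcal/mol is the median correction, and from +16.1 kcal/mol to +19.7 kcal/mol lie four in five; without a class to go by, the estimate is the electronic reaction energy plus 18.1 kcal/mol, give or take 2.0 kcal/mol. That count is mostly of cycloadditions, though, and a whole class of any kind can lie outside its margin, often at about 15 kcal/mol. +16.9 kcal/mol is the median correction of 40 counted steps of this one class; four in five of them lie from +15.8 kcal/mol to +17.7 kcal/mol; this step lies inside that range. With the class known, add 16.9 kcal/mol to a further step's electronic reaction energy to get the one in free energy, with a margin of 1.1 kcal/mol, that range's farthest reach from its median; what the margin covers is the correction's spread, not the error of a reaction energy. The coarser rule, worked on this step, gives -10.2 kcal/mol where the calculation has -11.3 kcal/mol: 1.1 kcal/mol apart, inside the coarser rule's margin of 2.0 kcal/mol. The class's rule yields -28.3 kcal/mol plus 16.9 kcal/mol, that is -11.4 kcal/mol, and leaves 0.1 kcal/mol to the computed -11.3 kcal/mol: inside the class's margin of 1.1 kcal/mol; of the two the class's rule lands nearer.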